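I start with the drawing, the step as a whole: `C[Si](C)(C)C[C:4]1=[CH:1][CH2:8][O:7][S@:6](=O)[CH2:3]1>>C[Si](C)(C)C[C:4]([CH:1]=[CH2:8])=[CH2:3].O=[S:6]=[O:7]`. I read a ring of six atoms in the reactant: C1, C8, O7, S6, C3 and C4. C4 bears a trimethylsilylmethyl group and is double-bonded to C1. C3 is a methylene next to C4, and it is attached to sulfur. C8 is a methylene too, attached to C1 and to the ring oxygen O7. S6 bears one further oxygen outside the ring, doubly bonded.

Now I commit to what must change. The product side holds the diene `[CH2:8]=[CH:1][C:4](=[CH2:3])C[Si](C)(C)C` and sulfur dioxide `O=[S:6]=[O:7]`. Two bonds break: C3-S6 and C8-O7. C3-C4 rises to a double bond. C1-C8 rises to a double bond. O7-S6 rises to a double bond. C4-C1 drops to a single bond. All of this belongs to one step, and at the transition state the reacting atoms form a ring of six atoms.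

Where is the fork? The list of bonds gives none: it is the same on both paths. I look at sulfur instead. The exo path starts from `C[Si](C)(C)C[C:4]1=[CH:1][CH2:8][O:7][S@:6](=O)[CH2:3]1`. The endo path starts from `C[Si](C)(C)C[C:4]1=[CH:1][CH2:8][O:7][S@@:6](=O)[CH2:3]1`. I compare the two drawings, and they differ only in the configuration at S6: they are mirror images, and either enantiomer can take either path. Both end in the same two products. The fork, then, is one of shape at the transition state: exo or endo.

What would one expect from the structures alone? The forecaster reasoned that the sulfinyl oxygen would lie over the forming diene on the endo path. The forecaster reasoned that this oxygen would gain a stabilising overlap with that diene. The forecaster expected that the exo arrangement would offer no such bonus. The forecaster thought that the endo reactant would be lowered as well, which would cancel part of the gain; such a lowering can be true only of a conformer, not of the drawn enantiomer, which has the same energy as its mirror image. The trimethylsilylmethyl group was thought to act equally on both paths. The forecaster expected that the endo barrier would come out lower.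

Unless something else is named, an energy here is an electronic energy at ωB97M-V/def2-TZVP on geometries from B3LYP-D3(BJ)/def2-SVP in the gas phase, and a barrier is counted from the reactant at its lowest located minimum. On the two barriers: the blind forecast that the endo path would have the lower barrier does not hold: the barrier in electronic energy above the reactant at its lowest located minimum at ωB97M-V/def2-TZVP//B3LYP-D3(BJ)/def2-SVP in the gas phase on the exo path, 23.9 kcal/mol, and that on the endo path, 23.5 kcal/mol, are about the same.

I pin down the gap. The barrier in electronic energy above the reactant at its lowest located minimum at ωB97M-V/def2-TZVP//B3LYP-D3(BJ)/def2-SVP in the gas phase of the endo path and that of the exo path lie 0.4 kcal/mol apart, which counts as about the same. I commit to the verdict on the two paths: the endo path and the exo path lie too close to name a winner.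

Next I want the inside of the two saddle points. By bond order is meant the Wiberg bond order in the IAO basis, by charge the IAO charge, at B3LYP-D3(BJ)/def2-SVP. On the place along the path, the transition state is central in both paths. I set the exo and endo saddle points side by side: the two paths are about the same in the C3-S6 distance, the C8-O7 distance, the charge on C3, the charge on C8, the charge on O7 and the charge on S6, all at the transition state.

What about the far end of the step? I already know that both paths reach the same two products. The reaction energy in electronic energy between the separate, relaxed molecules of the two sides at ωB97M-V/def2-TZVP//B3LYP-D3(BJ)/def2-SVP in the gas phase on the exo path, 11.3 kcal/mol, and that on the endo path, 11.3 kcal/mol, are about the same.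

One more pair of barriers remains. The barrier in electronic energy above the reactant at its lowest located minimum at B3LYP-D3(BJ)/def2-SVP in the gas phase on the exo path, 20.0 kcal/mol, and that on the endo path, 19.5 kcal/mol, are about the same.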